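`O=c1o[c:2](-c2ccccc2)[cH:5][cH:4][cH:3]1.CS[C:6]#[CH:9]>>CS[C:6]1=[CH:9][C@H:3]2C(=O)O[C@:2]1(c1ccccc1)[CH:5]=[CH:4]2`

`O=c1o[c:2](-c2ccccc2)[cH:5][cH:4][cH:3]1.Cl[C:6]#[CH:9]>>O=C1O[C@@:2]2(c3ccccc3)[CH:5]=[CH:4][C@@H:3]1[CH:9]=[C:6]2Cl`

Each of the two reactions drawn here, read from left to right, is a Diels-Alder reaction of a 2-pyrone with an alkyne.

The methylthio member and the chloro member share one molecule, a pyrone: a six-membered ring that holds one oxygen atom and a carbonyl group. In this ring, the ring oxygen joins the carbonyl carbon to C2, which carries a phenyl group. C5, C4 and C3 complete the ring, and C3 is bonded to the carbonyl carbon. The partner of the pyrone in each member is an alkyne, with the triple bond C9-C6 and a hydrogen atom on C9.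

The bonds that change are the same in the two reactions. C3-C9 forms and C2-C6 forms, and no bond breaks as drawn. C3-C4 and C5-C2 each drop to a single bond, and C4-C5 rises to a double bond. C9-C6 is drawn triple in the alkyne and double in the product.

The one group that is changed stands on C6: a methylthio group, bonded through its sulfur atom, in the methylthio member, and a chlorine atom in the chloro member. C6 is itself an atom that gains a bond, as one end of C2-C6. Each product is a bridged lactone with C2 and C3 as bridgeheads. Three links of two atoms run between them: C5 and C4, C6 and C9, and the ring oxygen with the carbonyl carbon. The phenyl group stays on C2, and the varied group stays on C6, now a carbon of the new double bond.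

No lower barrier is named where the two lie within 1.0 kcal/mol; for either member a barrier is the height above the separated molecules; the barriers are told in electronic energy, in the gas phase; no structure is optimised anew for either level: the geometries are those of B3LYP-D3(BJ)/def2-SVP.

For the methylthio member the barrier at B3LYP-D3(BJ)/def2-SVP is 15.8 kcal/mol, for the chloro member it is 18.6 kcal/mol, a gap of 2.8 kcal/mol with the methylthio member as the lower.

The methylthio member comes to a barrier of 20.6 kcal/mol at ωB97M-V/def2-TZVP, the chloro member to one of 23.4 kcal/mol; between the two lies a gap of 2.8 kcal/mol, the methylthio member being the lower.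

The methylthio member's barrier moves by +4.8 kcal/mol from B3LYP-D3(BJ)/def2-SVP to ωB97M-V/def2-TZVP, the chloro member's by +4.8 kcal/mol; the gap, the chloro member's barrier less the methylthio member's, stays at +2.8 kcal/mol: no move, to the tenth.

Across 533 counted pairs of 315 reactions in this class, by size, the median move is 4.6 kcal/mol for a barrier and 0.6 kcal/mol for a gap, and eight gaps of ten move by 1.4 kcal/mol or less; 344 of the pairs have a gap that is called at B3LYP-D3(BJ)/def2-SVP: at ωB97M-V/def2-TZVP the order is kept in 251 of these, turned round in 14 and too close to call in 79; the count holds this pair too.

Should a further pair of this class come up, the gap at ωB97M-V/def2-TZVP is usually found within 1.4 kcal/mol of the gap at B3LYP-D3(BJ)/def2-SVP; a barrier by itself moves by 4.6 kcal/mol in the median, at least twice as far as a gap (0.6 kcal/mol); the 1.4 kcal/mol comes from the spread of the gaps' moves and holds nothing of the error of either level.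

The gap of this pair moves by 0.0 kcal/mol, which lies within the 1.4 kcal/mol of eight in ten; the order of the two holds, with the methylthio member the lower at B3LYP-D3(BJ)/def2-SVP as at ωB97M-V/def2-TZVP.

How often such an estimate holds was counted on some computed cases of the class; for further cases it may hold less often.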